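`CO[C:3](=[CH2:1])[O:4][CH2:7][C:8](C(C)(C)C)=[CH2:9]>>CO[C:3]([CH2:1][CH2:9][C:8](C(C)(C)C)=[CH2:7])=[O:4]`

`CO[C:3](=[CH2:1])[O:4][CH2:7][C:8](C(=O)N(C)C)=[CH2:9]>>CO[C:3]([CH2:1][CH2:9][C:8](C(=O)N(C)C)=[CH2:7])=[O:4]`

The two reactions drawn here belong to one class: read from left to right, each is a Claisen-type [3,3]-sigmatropic rearrangement of an allyl vinyl or allyl aryl ether, sulfide or amine.

Both reactions share one reacting skeleton, and the labels mean the same in each. Each reactant is an allyl vinyl ether: the methylene carbon C1 is double-bonded to C3, C3 carries a methoxy group and O4, O4 is joined to the methylene carbon C7, and C7 is joined to C8, which is double-bonded to the terminal methylene carbon C9. In both, C1-C9 forms and O4-C7 breaks. C3-O4 rises to a double bond, C7-C8 rises to a double bond, C1-C3 drops to a single bond and C8-C9 drops to a single bond. At the transition state the reacting atoms make a ring of six atoms, a chair in each member. One group differs, and it stands on C8: a tert-butyl group in the tert-butyl member, and a dimethylcarbamoyl group, joined through its carbonyl carbon, in the dimethylcarbamoyl member. C8 itself neither gains nor loses a neighbour; it is bonded to C7 and C9, the atoms whose bonds break and form. Each product is a methyl ester with C3 as the carbonyl carbon and O4 as the carbonyl oxygen; the chain through C1 and C9 leads to C8, which keeps its group and now carries the terminal methylene carbon C7.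

The kind of energy and the medium stay the same throughout: electronic energy, in the gas phase; gaps of 1.0 kcal/mol or less are left uncalled; the zero of both barriers is the reactant at its lowest located minimum; the geometries come from B3LYP-D3(BJ)/def2-SVP for both levels.

At B3LYP/def2-SVP, the tert-butyl member has a barrier of 22.5 kcal/mol and the dimethylcarbamoyl member one of 19.8 kcal/mol; the dimethylcarbamoyl member's is the lower by 2.7 kcal/mol.

At B3LYP-D3(BJ)/def2-SVP one finds a barrier of 20.7 kcal/mol for the tert-butyl member and of 18.0 kcal/mol for the dimethylcarbamoyl member: the dimethylcarbamoyl member has the lower barrier, by 2.7 kcal/mol.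

With the change of level the tert-butyl member's barrier moves by -1.8 kcal/mol and the dimethylcarbamoyl member's by -1.8 kcal/mol: taken as the dimethylcarbamoyl member's barrier less the tert-butyl member's, the gap is -2.7 kcal/mol before the change and after, the same to the tenth.

For the 1,500 pairs counted in this class, which 1,538 reactions make up, the sizes of the moves have these medians: 3.3 kcal/mol for a barrier, 0.5 kcal/mol for a gap; for eight of ten gaps the move is 1.0 kcal/mol or less; the order that is called at B3LYP/def2-SVP, in 877 pairs, stands at B3LYP-D3(BJ)/def2-SVP in 732, is turned round in none and is too close to call in 145; this pair is among those counted.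

Turning to a further pair of the class, the gap at B3LYP/def2-SVP carries over to B3LYP-D3(BJ)/def2-SVP as it is, within 1.0 kcal/mol in eight cases of ten; a barrier by itself moves by 3.3 kcal/mol in the median, at least twice as far as a gap (0.5 kcal/mol); these numbers leave aside how near either level comes to the truth.

Worked on this pair: a move of 0.0 kcal/mol, within the allowance of 1.0 kcal/mol; the dimethylcarbamoyl member has the lower barrier at B3LYP/def2-SVP and at B3LYP-D3(BJ)/def2-SVP alike: the order holds.

How often such an estimate holds was counted on some computed cases of the class; for further cases it may hold less often.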